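What happens to the atoms in this step, what does its barrier read in two kinds of calculation, and what does that say for a next step of its class? The reaction as drawn is `[H]/N=[C:9](\C)[C@H:6](N)[CH2:1][NH2:2]>>N[CH:6]=[CH2:1].[H]/N=[C:9](\C)[NH2:2]`, with an amino group and a hydrogen on C6, the amino nitrogen N2 and two hydrogens on C1, and a methyl group and an imine nitrogen on C9. In this step a carbon-nitrogen bond forms, a carbon-carbon bond breaks, a carbon-nitrogen bond breaks and a carbon-carbon single bond becomes a double bond; the steps of its class, steps that start from one molecule, taken from two public data sets and computed anew, all share this pattern of bonds between the same elements. The class takes in which changing bonds share an atom and leaves out all else in a structure; in size the members go up to 10 non-hydrogen atoms. The reactant is one open-chain molecule with C6 as its stereocentre, and N2 stands three bonds from C9 along the chain. N2 is the atom that changes partner: C1-N2 breaks and the new bond C9-N2 forms. C6-C9 breaks in the same step, and C6-C1 rises to a double bond. At the saddle point C9, C6, C1 and N2 form a ring of four atoms. Two molecules come out of the step. C6 and C1 now share the double bond of the enamine `[CH2:1]=[CH:6]N`, where C6 bears the amino group and a hydrogen, and C1 bears two hydrogens. In the amidine `[H]/N=[C:9](\C)[NH2:2]`, C9 bears N2, the imine nitrogen and the methyl group, and the stereocentre is gone. Counted from the minimum at the reactant end of the path: electronic energies, gas phase, geometries from B3LYP-D3(BJ)/def2-SVP throughout. This step's barrier reads 71.8 kcal/mol at B3LYP/def2-SVP and 71.0 kcal/mol at B3LYP-D3(BJ)/def2-SVP, a move by -0.8 kcal/mol. Over 419 steps of the class, computed alike, that change has a median of -0.5 kcal/mol; its middle eight tenths run from -1.5 kcal/mol to +0.1 kcal/mol: this step lies inside that span. A small median move, -0.5 kcal/mol: the allowance is what to mind; for a next step of this class computed alike, add the class's median to its barrier at B3LYP/def2-SVP and allow 1.0 kcal/mol either way for the barrier at B3LYP-D3(BJ)/def2-SVP: it held in eight of ten or more of these steps. Left as it stands, this step's 71.8 kcal/mol at B3LYP/def2-SVP lies 0.8 kcal/mol from its barrier at B3LYP-D3(BJ)/def2-SVP; the sum with the median, 71.3 kcal/mol, is 0.3 kcal/mol off, within the allowance. The 419 steps counted include this step.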